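In `[H]/N=[C:5](/C(N)=O)[NH:7][C:2](O)=[O:9]>>[H]/N=[C:5](/C(N)=O)[O:9]/[C:2](O)=[N:7]/[H]` the bond to be made is C5-O9 and the bond to be broken is N7-C5. The class of this step gathers steps that start from one molecule, drawn from two public data sets and recomputed alike, in each of which, as here, a carbon-oxygen bond forms, a carbon-nitrogen bond breaks, a carbon-nitrogen single bond becomes a double bond and a carbon-oxygen double bond becomes a single bond. In the steps of one class the same bonds change and the same ones share an atom; the members have at most 10 non-hydrogen atoms.

What is the starting molecule? It is a carbamic acid joined through its nitrogen to an amidine carbon. C2 carries a hydroxyl group and the doubly bonded O9, and is singly bonded to N7, which also bears one hydrogen. C5, the other neighbour of N7, carries a doubly bonded imine nitrogen with its hydrogen and a carboxamide group.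

Which atoms make up the reacting core? At the saddle point C5, N7, C2 and O9 form a ring of four atoms.

What is new in the product? O9 now bridges C2 and C5, and C5 bears it in the place of N7. N7-C2 rises to a double bond and C2-O9 drops to a single bond. N7 is now a terminal imine nitrogen on C2, and C2 bears three heteroatoms: the hydroxyl oxygen, O9 and N7.

Electronic energies in the gas phase, barriers from the minimum at the reactant end of the path; both levels on geometries from B3LYP-D3(BJ)/def2-SVP. This step's barrier reads 66.0 kcal/mol at B3LYP-D3(BJ)/def2-SVP and 63.5 kcal/mol at ωB97M-V/def2-TZVP, a move by -2.5 kcal/mol. For that change the class's median is -1.3 kcal/mol over 122 steps computed alike; eight of ten lie between -2.6 kcal/mol and +2.0 kcal/mol; this step lies inside that span. Here the allowance outweighs the class's median move, -1.3 kcal/mol; take the barrier at B3LYP-D3(BJ)/def2-SVP of a next step computed alike and add the median of its class; the barrier at ωB97M-V/def2-TZVP should lie within 3.3 kcal/mol of that: it held in eight of ten or more of these steps. With nothing added this step's barriers at B3LYP-D3(BJ)/def2-SVP and at ωB97M-V/def2-TZVP lie 2.5 kcal/mol apart; once the median is added the distance is 1.2 kcal/mol (the sum: 64.7 kcal/mol): within the allowance. This step is itself among the 122 steps counted.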